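Question: how high is the barrier of the reaction `C/[CH:1]=[CH:9]/[CH:3]=[CH:8]/C.c1coc([CH:7]=[O:5])n1>>C[C@@H:1]1[CH:9]=[CH:3][C@H:8](C)[O:5][C@@H:7]1c1ncco1` at each of three levels of theory, and what does each level give for the reaction energy?

At the saddle point the reacting atoms C1, C9, C3, C8, O5 and C7 form a ring of six atoms, and the transition state is endo. The step drawn here, read from left to right, is a hetero-Diels-Alder reaction of a diene with a heterodienophile. The diene `C/[CH:1]=[CH:9]/[CH:3]=[CH:8]/C` is a chain of four carbons, C1, C9, C3 and C8, with a methyl group on each end, at C1 and at C8. The heterodienophile `[O:5]=[CH:7]c1ncco1` brings the carbon-oxygen double bond C7-O5, and C7 also carries a five-membered ring holding one oxygen and one nitrogen. Two bonds form, C1-C7 and C8-O5. C9-C3 rises to a double bond, C1-C9 drops to a single bond, C3-C8 drops to a single bond, and C7-O5 drops to a single bond.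

The saddle point and the minima on both sides were optimised at B3LYP-D3(BJ)/def2-SVP in the gas phase, and each other level is a single point on those geometries. What energy does the saddle point have, and what is the reaction energy?

Unless something else is named, an energy here is an electronic energy at B3LYP-D3(BJ)/def2-SVP in the gas phase and a barrier is counted from the separated molecules. For this saddle point the calculation gives a barrier of 14.5 kcal/mol in electronic energy above the separated molecules at B3LYP-D3(BJ)/def2-SVP in the gas phase. The whole step comes out with a reaction energy of -23.5 kcal/mol in electronic energy between the separate, relaxed molecules of the two sides at B3LYP-D3(BJ)/def2-SVP in the gas phase.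

What numbers belong to B3LYP/def2-SVP, which keeps the basis set of the geometry's level? The single point on the saddle point yields a barrier of 24.6 kcal/mol in electronic energy above the separated molecules at B3LYP/def2-SVP//B3LYP-D3(BJ)/def2-SVP in the gas phase. The whole step carries a reaction energy of -15.1 kcal/mol in electronic energy between the separate, relaxed molecules of the two sides at B3LYP/def2-SVP//B3LYP-D3(BJ)/def2-SVP in the gas phase. From B3LYP-D3(BJ)/def2-SVP to B3LYP/def2-SVP//B3LYP-D3(BJ)/def2-SVP the barrier, counted from the separated molecules, rises by 10.1 kcal/mol; both barriers are in electronic energy in the gas phase.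

And what of M06-2X/def2-TZVP, which differs from the geometry's level in functional and in basis set? Here the saddle point has a barrier of 19.3 kcal/mol in electronic energy above the separated molecules at M06-2X/def2-TZVP//B3LYP-D3(BJ)/def2-SVP in the gas phase. The whole step then has a reaction energy of -26.9 kcal/mol in electronic energy between the separate, relaxed molecules of the two sides at M06-2X/def2-TZVP//B3LYP-D3(BJ)/def2-SVP in the gas phase. From B3LYP-D3(BJ)/def2-SVP to M06-2X/def2-TZVP//B3LYP-D3(BJ)/def2-SVP the barrier, counted from the separated molecules, rises by 4.8 kcal/mol; both barriers are in electronic energy in the gas phase.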